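`CO[C@@H:8]1[CH:7]=[N:2][CH2:5]1>>CO/[CH:8]=[CH:7]/[N:2]=[CH2:5]`

`CC(C)[C@H:8]1[CH:7]=[N:2][CH2:5]1>>CC(C)/[CH:8]=[CH:7]/[N:2]=[CH2:5]`

The two reactions shown share their class: either one, taken from left to right as drawn, is a four-electron ring opening of a 1-azetine.

Both the methoxy member and the isopropyl member have a four-membered ring with one nitrogen on the left-hand side and an open chain on the right-hand side. The ring runs from C8 through C7, N2 and C5 back to C8, with a double bond between C7 and N2. The chain runs C8, C7, N2, C5, with C5 as a methylene end. In both reactions C8-C5 breaks, and the ring is open. C8-C7 rises to a double bond, N2-C5 rises to a double bond, and C7-N2 drops to a single bond. The one group that is changed stands on C8: the methoxy member carries a methoxy group there, bound through its oxygen, and the isopropyl member carries an isopropyl group. On both sides this group sits on an atom whose bonds change: a ring carbon on the left-hand side, the end carbon of the chain on the right-hand side.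

Lower means more negative or less positive, and a lower member is named only where the two differ by more than 1.0 kcal/mol; the four reaction energies are electronic energies, computed at B3LYP-D3(BJ)/def2-SVP; the structures of reactants and products were optimised once, in the gas phase, and both media use them; a reaction energy is, for both members, the difference between the reactant and the product, each at its lowest located minimum, left-hand side subtracted from right-hand side.

In the gas phase the methoxy member shows a reaction energy of -15.6 kcal/mol, the isopropyl member one of -9.3 kcal/mol; the two differ by 6.3 kcal/mol, with the methoxy member the lower.

In a conductor-like polarizable continuum model of toluene the reaction energy of the methoxy member is -15.1 kcal/mol and that of the isopropyl member -8.7 kcal/mol; the two differ by 6.4 kcal/mol, with the methoxy member the lower.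

Run the isopropyl member's reaction forwards and the methoxy member's backwards, on paper: the energy of that exchange is the isopropyl member's reaction energy less the methoxy member's.

The step from the gas phase to the conductor-like model of toluene changes the reaction energy of the methoxy member by +0.5 kcal/mol and that of the isopropyl member by +0.6 kcal/mol; that takes the difference from +6.3 kcal/mol to +6.4 kcal/mol: a change of 0.1 kcal/mol.

The count for this class covers 313 pairs built from 264 reactions: a reaction energy shifts by 0.5 kcal/mol in the median, a difference by 0.2 kcal/mol (sizes only); eight in ten differences change by 0.5 kcal/mol at most; for the 232 pairs that can be ranked in the gas phase, the ranking in the conductor-like model of toluene is the same in 225, reversed in none and too close to call in 7; the pairs counted for the class include this pair.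

For a pair of the class that was not counted, the difference in the gas phase serves as the estimate in the conductor-like model of toluene, to within 0.5 kcal/mol eight times out of ten; the ranking is kept in 225 of 232 ranked pairs; single reaction energies are shifted at least twice as much, 0.5 kcal/mol against 0.2 kcal/mol in the median; what is measured is the change of medium, not the error of the continuum model.

Held against that rule, this pair's difference changes by 0.1 kcal/mol, within the rule's 0.5 kcal/mol; and the methoxy member keeps the lower reaction energy from the gas phase to the conductor-like model of toluene.

How often such an estimate holds was counted on some computed cases of the class; for further cases it may hold less often.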